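Notes on this step. The nitrone `C1CC1[N+:9](=[CH2:7])[O-:5]` carries a cyclopropyl group on N9, a bare methylene end at C7 and the formal negative charge on O5. The other molecule, `O=C[CH:1]=[CH2:4]`, has a formyl group on C1, and C4 is a plain methylene end. The whole step as drawn: `C1CC1[N+:9](=[CH2:7])[O-:5].O=C[CH:1]=[CH2:4]>>O=C[C@@H:1]1[O:5][N:9](C2CC2)[CH2:7][CH2:4]1`. The step drawn here, read from left to right, is a 1,3-dipolar cycloaddition of a nitrone to an alkene. Two bonds form, C7-C4 and O5-C1, and the product `O=C[C@H:1]1[CH2:4][CH2:7][N:9](C2CC2)[O:5]1` has a five-membered ring of O5, N9, C7, C4 and C1, with the formyl group on C1. The transition state here is the endo one, with the formyl C=O s-cis to the reacting C1-C4 double bond.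

Now what one would expect from the structures. The forecaster reasoned that the formyl group would pull down the frontier orbital of the alkene. It reasoned that this would make the alkene a good partner for the nitrone. The bare carbon end of the nitrone should keep it reactive as well. One would expect a barrier below that of an alkene without the formyl group. For the reaction energy, the forecaster reasoned that two pi bonds would become two sigma bonds. It thought some conjugation between the alkene and the formyl group would be lost. It expected a clearly downhill reaction all the same.

Now the saddle point itself. For what comes next, unless something else is named, an energy here is an electronic energy at ωB97M-V/def2-TZVP on geometries from B3LYP-D3(BJ)/def2-SVP in the gas phase and a barrier is counted from the separated molecules. The saddle point sits at a barrier of 10.3 kcal/mol above the separated molecules, in electronic energy at ωB97M-V/def2-TZVP//B3LYP-D3(BJ)/def2-SVP in the gas phase. The blind forecast of 9.0 kcal/mol for the barrier in electronic energy above the separated molecules at ωB97M-V/def2-TZVP//B3LYP-D3(BJ)/def2-SVP in the gas phase proved 1.3 kcal/mol too low, which counts as a hit.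

Same saddle point, next kind of energy. Zero-point energy brings in a barrier of 12.1 kcal/mol above the separated molecules, in electronic energy with zero-point energy at ωB97M-V/def2-TZVP//B3LYP-D3(BJ)/def2-SVP in the gas phase. Enthalpy comes next, with a barrier of 11.4 kcal/mol above the separated molecules, in enthalpy at ωB97M-V/def2-TZVP//B3LYP-D3(BJ)/def2-SVP in the gas phase. Free energy gives a barrier of 24.5 kcal/mol above the separated molecules, in free energy (harmonic, 1 atm) at ωB97M-V/def2-TZVP//B3LYP-D3(BJ)/def2-SVP in the gas phase. Changing the treatment of the low modes gives a barrier of 25.0 kcal/mol above the separated molecules, in free energy (low modes after Grimme, 1 atm) at ωB97M-V/def2-TZVP//B3LYP-D3(BJ)/def2-SVP in the gas phase. The standard state of a free energy for dissolved species is the concentration at which every species is counted, unit molarity, set against a fixed pressure for a gas. Switching to that molar state gives a barrier of 22.6 kcal/mol above the separated molecules, in free energy (harmonic, 1 M) at ωB97M-V/def2-TZVP//B3LYP-D3(BJ)/def2-SVP in the gas phase. With both changes in place, the calculation ends on a barrier of 23.1 kcal/mol above the separated molecules, in free energy (low modes after Grimme, 1 M) at ωB97M-V/def2-TZVP//B3LYP-D3(BJ)/def2-SVP in the gas phase.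

Now where the step leads. The path ends on a -19.7 kcal/mol reaction energy between the minima at the two ends of the path, in electronic energy at B3LYP-D3(BJ)/def2-SVP in the gas phase. The step has a -26.6 kcal/mol reaction energy between the minima at the two ends of the path, in electronic energy at ωB97M-V/def2-TZVP//B3LYP-D3(BJ)/def2-SVP in the gas phase. The separated species show a -33.3 kcal/mol reaction energy between the separate, relaxed molecules of the two sides, in electronic energy at ωB97M-V/def2-TZVP//B3LYP-D3(BJ)/def2-SVP in the gas phase. The blind forecast of -31.0 kcal/mol for the reaction energy in electronic energy between the separate, relaxed molecules of the two sides at ωB97M-V/def2-TZVP//B3LYP-D3(BJ)/def2-SVP in the gas phase proved 2.3 kcal/mol too high.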